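`c1cnc([NH:8][C@H:6]2[CH2:2][CH2:1][C@H:7]([CH2:3]CN3CCc4ccccc4C3)[CH2:4][CH2:5]2)nc1`

The ring C6-C2-C1-C7-C4-C5 is the part that moves, and here it is in the whole molecule: `c1cnc([NH:8][C@H:6]2[CH2:2][CH2:1][C@H:7]([CH2:3]CN3CCc4ccccc4C3)[CH2:4][CH2:5]2)nc1`. The step is a cyclohexane ring moving out of its chair. Quick inventory: C6 carries N8, which leads to a pyrimidine ring, and C7 carries C3, the start of an ethylene link out to a fused bicyclic amine. N8 on C6 is equatorial and C3 on C7 is equatorial in the starting chair. OrbMol v2 (a neural network potential) yielded energies and structures.

The forecaster started from the trans arrangement of the groups at opposite ends of the ring and took the starting chair as relaxed, with no axial crowding. Leaving it meant flattening one end of the ring through a half-chair-like geometry, which eclipsed neighbouring ring bonds and opened some ring angles, so the forecaster judged the barrier mainly torsional and close to that of bare cyclohexane. Neither substituent seemed likely to change this much: N8 was small at its point of attachment, its pyrimidine ring could rotate away, and the chain from C3 held the fused amine far from the ring. The forecaster mistakenly thought a twist-boat offered both groups pseudo-equatorial sites at these opposite carbons, which would require a cis pair, and so allowed only a minor penalty from gauche contacts at the substituted carbons. The product was thought to retain some torsional strain, and a folded chain might have added a little dispersion stabilisation. The two ends looked too distant for any useful hydrogen bond from N8 to the remote amine. The forecaster committed to a slightly raised barrier and a product near the parent value.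

Now the calculation. The potential mimics ωB97M-V with def2-TZVPD. From the chair the ring passes to a twist-boat. The ring's puckering amplitude is 0.57 Å in the chair, 0.61 Å at the transition state and 0.79 Å in the twist-boat. The scale is gas-phase electronic energy, from the first minimum. The path begins with a climb of 12.1 kcal/mol to the saddle point. The path was followed from one initial conformer. The forecast of 10.8 kcal/mol for the barrier proved 1.3 kcal/mol too low. The step ends 7.2 kcal/mol above its start. For the end minus the start the guess stood at 6.0 kcal/mol, 1.2 kcal/mol too low. The twist-boat sits behind a barrier of 4.9 kcal/mol for the way back. This is the first leg of a ring inversion; the way on to the other chair was not computed.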